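`CC[N+:9](=[CH2:5])[O-:6].FC(F)(F)[C:3]#[C:8]C(F)(F)F`

Two bonds have to be made: C5-C3 forms between the methylene carbon of `CC[N+:9](=[CH2:5])[O-:6]` and one alkyne carbon of `FC(F)(F)[C:3]#[C:8]C(F)(F)F`, and O6-C8 forms between the oxide oxygen and the other alkyne carbon. In the drawn structures C5-N9 drops to a single bond, and the triple bond C3-C8 is left as the double bond of `CC[N:9]1[CH2:5][C:3](C(F)(F)F)=[C:8](C(F)(F)F)[O:6]1`. The formal charges on N9 and O6 are gone in the product. Each alkyne carbon carries a trifluoromethyl group, so the two ends of the alkyne are alike and only one product can be drawn. At the saddle point the reacting atoms C5, N9, O6, C8 and C3 form a ring of five atoms.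

The saddle point and the minima on both sides of it were optimised at B3LYP-D3(BJ)/def2-SVP in the gas phase; every other level named below is a single point on those structures. Three questions are open. How high is the barrier at the level of the optimisation? What does each of the other levels give for it? What energy separates the two ends of the path? A convention comes ahead of the energies: unless something else is named, an energy here is an electronic energy at B3LYP-D3(BJ)/def2-SVP in the gas phase, and a barrier is counted from the complex of the two partners.

As for the barriers, with the saddle point and the minima on both sides kept as optimised at B3LYP-D3(BJ)/def2-SVP, the barrier in electronic energy above the complex of the two partners in the gas phase comes to 6.3 kcal/mol at B3LYP-D3(BJ)/def2-SVP, 7.8 kcal/mol at B3LYP/6-31G(d), 8.0 kcal/mol at B3LYP-D3(BJ)/def2-TZVP, 7.7 kcal/mol at M06-2X/6-31G(d), 9.5 kcal/mol at M06-2X/def2-TZVP and 8.6 kcal/mol at ωB97X-D/6-311+G(d,p).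

The reaction energies are taken in the same order of levels. The optimisation's own level yields a -48.1 kcal/mol reaction energy in electronic energy between the minima at the two ends of the path at B3LYP-D3(BJ)/def2-SVP in the gas phase. The calculation then finds a -48.1 kcal/mol reaction energy in electronic energy between the minima at the two ends of the path at B3LYP/6-31G(d)//B3LYP-D3(BJ)/def2-SVP in the gas phase. Next comes a -43.5 kcal/mol reaction energy in electronic energy between the minima at the two ends of the path at B3LYP-D3(BJ)/def2-TZVP//B3LYP-D3(BJ)/def2-SVP in the gas phase. The fourth entry is a -54.7 kcal/mol reaction energy in electronic energy between the minima at the two ends of the path at M06-2X/6-31G(d)//B3LYP-D3(BJ)/def2-SVP in the gas phase. It is succeeded by a -49.3 kcal/mol reaction energy in electronic energy between the minima at the two ends of the path at M06-2X/def2-TZVP//B3LYP-D3(BJ)/def2-SVP in the gas phase. The series closes with a -50.2 kcal/mol reaction energy in electronic energy between the minima at the two ends of the path at ωB97X-D/6-311+G(d,p)//B3LYP-D3(BJ)/def2-SVP in the gas phase.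

What remains is the shift of each barrier against the level of the optimisation. Set against B3LYP-D3(BJ)/def2-SVP, B3LYP/6-31G(d)//B3LYP-D3(BJ)/def2-SVP raises the barrier, counted from the complex of the two partners, by 1.5 kcal/mol, both in electronic energy in the gas phase. Set against B3LYP-D3(BJ)/def2-SVP, B3LYP-D3(BJ)/def2-TZVP//B3LYP-D3(BJ)/def2-SVP raises the barrier, counted from the complex of the two partners, by 1.7 kcal/mol, both in electronic energy in the gas phase. Set against B3LYP-D3(BJ)/def2-SVP, M06-2X/6-31G(d)//B3LYP-D3(BJ)/def2-SVP raises the barrier, counted from the complex of the two partners, by 1.4 kcal/mol, both in electronic energy in the gas phase. Set against B3LYP-D3(BJ)/def2-SVP, M06-2X/def2-TZVP//B3LYP-D3(BJ)/def2-SVP raises the barrier, counted from the complex of the two partners, by 3.2 kcal/mol, both in electronic energy in the gas phase. Set against B3LYP-D3(BJ)/def2-SVP, ωB97X-D/6-311+G(d,p)//B3LYP-D3(BJ)/def2-SVP raises the barrier, counted from the complex of the two partners, by 2.4 kcal/mol, both in electronic energy in the gas phase.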